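Take this step and read off its bonds: `n1c(CCOc2cc3[n:4]cncc3cc2OC)ccc2c1cccc2.C[CH2:9][Br:1]>>c1cc2c(cc1)ccc(n2)CCOc1cc2c(cc1OC)cnc[n+:4]2[CH2:9]C.[Br-:1]`. N4-C9 forms and C9-Br1 breaks. The drawing shows a displacement of halide from an alkyl halide by the ring nitrogen of a pyridine-type ring. What do you see on each side? In the reactants, N4 is a neutral ring nitrogen of the substrate, bonded to two carbons, and C9 is the methylene carbon of the bromoethane, carrying Br1. In the products, N4 carries the ethyl group and a formal positive charge, and Br1 stands alone as bromide. So two neutral molecules stand on the left and two ions on the right.

You have one saddle point between these two sides, and now the questions open up. How high is it? Does the answer depend on the kind of energy you quote? And does it depend on where you put the zero?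

For all that follows, energies are gas-phase electronic energy, measured from the isolated molecules, where nothing else is named. The origin of both energies and geometries is a neural network potential named OrbMol v2. The calculation returns a barrier of 26.3 kcal/mol in electronic energy above the isolated molecules. The barrier rests on a single starting conformer.

Now leave the bare electronic energy. The treatment of low modes after Grimme gives each vibration an entropy between that of a harmonic oscillator and that of a free rotor, closer to the rotor the softer the vibration, while zero-point energy and enthalpy stay harmonic. What does the change of kind do here? The barrier counted from the separate molecules grows by 14.6 kcal/mol when free energy (1 atm, 298 K, Grimme's treatment of low modes) replaces electronic energy. In free energy you read a barrier of 40.9 kcal/mol in free energy above the separated molecules.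

What about the zero? The separated molecules are one choice. What is the other? Stay with electronic energy and you read a barrier of 32.4 kcal/mol in electronic energy above the partners' complex. How far apart do the two zeros lie? Counting from the two partners' complex instead of the separated molecules adds 6.1 kcal/mol to the electronic barrier. Free energy at that second zero comes to a barrier of 34.0 kcal/mol in free energy above the complex of both partners. The potential was trained to match ωB97M-V with def2-TZVPD.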